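Bonds to make and break on this step, `CC[C@H]1CC[CH2:8][O:7]1>>CC[C@H]1CC[C-:8]=[O+:7]1.[H][H]`: H8a-H8b to make, C8-H8a and C8-H8b to break. By its class are meant the steps of two public data sets, computed anew, that share its pattern of bonds formed, broken and changed in order between the same elements.

Note to self on the reactant, `CC[C@H]1CC[CH2:8][O:7]1`: it is a tetrahydrofuran carrying an ethyl group, a neutral saturated ring of five atoms, four carbons and one oxygen. O7 is the ring oxygen, with two carbon neighbours: C8 on one side and, on the other, the ring carbon that bears the ethyl group. That carbon is the one stereocentre of the molecule. It has no label, and it is drawn with the same configuration on both sides of the arrow. C8 is a ring methylene carbon, and its four bonds go to O7, to the next ring methylene, to H8a and to H8b. Both reacting hydrogens sit on the same carbon, so the new H8a-H8b bond joins two atoms that are both attached to C8 in the reactant. The ethyl group and the two other ring methylenes carry no label, and no bond of theirs changes in the drawn reaction.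

C8 gives up both hydrogens, and they leave as one molecule, dihydrogen, `[H][H]`. At the saddle point, C8, H8a and H8b form a ring of three atoms, and C8-O7 lies outside that ring. The other product is `CC[C@H]1CC[C-:8]=[O+:7]1`, with its ring of five atoms and its ethyl group in place. New in it: C8-O7 rises to a double bond, C8 bears no hydrogen and a formal negative charge, and O7 bears a formal positive charge.

Barriers from the minimum at the reactant end of the path, in electronic energy, in the gas phase, on geometries optimised at B3LYP-D3(BJ)/def2-SVP. At M06-2X/def2-TZVP this step's barrier is 89.7 kcal/mol, at ωB97M-V/def2-TZVP 86.8 kcal/mol: a move by -2.9 kcal/mol. Over 75 steps of the class, computed alike, that change has a median of -2.8 kcal/mol; its middle eight tenths run from -3.0 kcal/mol to -2.5 kcal/mol: this step lies inside that span. Add the class's median to a barrier at M06-2X/def2-TZVP: in eight of ten or more of these steps the sum lay within 0.3 kcal/mol of the barrier at ωB97M-V/def2-TZVP; on a next step of the class allow for as much. For this step too the sum came within the allowance: 86.9 kcal/mol, 0.1 kcal/mol from its barrier at ωB97M-V/def2-TZVP; without the median added the miss is 2.9 kcal/mol; this step is itself among the 75 steps counted.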